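In the reaction `C[C@@:2]1(c2ccncc2)[CH2:8][C:9](=O)[O:4]1>>C[C:2](c1ccncc1)=[CH2:8].O=[C:9]=[O:4]`, the groups at the reacting atoms can be read from the left side: C2 carries a methyl group and a pyridine ring, attached through the ring carbon opposite the nitrogen, and its neighbour C8 is a methylene carbon with two hydrogens. The step drawn here, read from left to right, is a loss of carbon dioxide from a beta-lactone ([2+2] cycloreversion to an alkene). The reactant `C[C@@:2]1(c2ccncc2)[CH2:8][C:9](=O)[O:4]1` holds a four-membered ring made up of C2, C8, C9 and O4. C9 has a carbonyl oxygen outside the ring and bears no hydrogen, and O4 links C9 to C2, giving the ring its ester group. C2 is a stereocentre, drawn with a defined configuration. The product side consists of two separate molecules. One is the alkene `[CH2:8]=[C:2](C)c1ccncc1`, in which C2 is a trigonal carbon with no configuration to specify and C8 is the methylene end. The other is carbon dioxide, `O=[C:9]=[O:4]`, in which C9 is bonded to O4 and to the former carbonyl oxygen. Two bonds of the ring break, C8-C9 and C2-O4, and the ring is gone. The product side has no bond between atoms that were unbonded in the reactant. C8-C2 rises to a double bond. O4-C9 rises to a double bond. The comparison is of electronic energies in the gas phase; by reaction energy is meant the difference between the separate, relaxed molecules of the two sides; one set of geometries, optimised at B3LYP-D3(BJ)/def2-SVP, serves both levels. This step's reaction energy is -9.0 kcal/mol at B3LYP-D3(BJ)/def2-SVP and -14.6 kcal/mol at B3LYP-D3(BJ)/def2-TZVP; that is a shift of -5.6 kcal/mol. Within the class, over 172 counted steps, the median shift is -6.0 kcal/mol and eight of ten fall between -6.7 kcal/mol and -5.1 kcal/mol; among those counted, this step lies inside that span. With a further step of this class in hand, the reaction energy at B3LYP-D3(BJ)/def2-TZVP is estimated as the one at B3LYP-D3(BJ)/def2-SVP less 6.0 kcal/mol, with a margin of 0.9 kcal/mol, that span's farthest reach from its median; the margin tells how well the one level can stand in for the other in this class, not how accurate either is. This step by the rule: -9.0 kcal/mol less 6.0 kcal/mol comes to -15.0 kcal/mol; the calculation at B3LYP-D3(BJ)/def2-TZVP has -14.6 kcal/mol, a gap of 0.4 kcal/mol, inside the margin.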